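`N#C[C:1]#[N+:8][O-:3].CO[C:5]1=[CH:4]CCC1=O`

I start with the ring in which the bonds change. At the saddle point the reacting atoms form a ring of five atoms: C1, N8 and O3 from one molecule, C4 and C5 from its partner. I write the two reactants down. One is `N#C[C:1]#[N+:8][O-:3]`, with a cyano group on C1, a positive formal charge on N8 and a negative one on O3. Its partner is `CO[C:5]1=[CH:4]CCC1=O`, a five-membered ring ketone. C5 carries the methoxy group and sits next to the carbonyl carbon. C4 carries a hydrogen.

Now I go through the bonds. C1-C4 forms. O3-C5 forms. That makes two new bonds. C1-N8 drops to a double bond. C4-C5 drops to a single bond. I land on the product `CO[C@@:5]12C(=O)CC[C@@H:4]1[C:1](C#N)=[N:8][O:3]2`. In it two five-membered rings share the carbon-carbon bond that was the alkene.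

What do I still need? How high is the barrier of this step? What does each level give for it, and how much energy does the step release?

I fix the convention once: barriers are counted from the separated molecules; unless something else is named they are given in electronic energy, in the gas phase, at B3LYP-D3(BJ)/def2-SVP. The geometries come from that level, and every other level is a single point on them.

Barriers come next. On these structures, with the saddle point and the minima on both sides kept as optimised at B3LYP-D3(BJ)/def2-SVP, the barrier in electronic energy above the separated molecules in the gas phase comes to 5.2 kcal/mol at B3LYP-D3(BJ)/def2-SVP, 3.7 kcal/mol at B3LYP-D3(BJ)/6-31G(d) and 9.6 kcal/mol at ωB97X-D/def2-SVP.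

Then the reaction energies, in the same order of levels. The geometry's own level yields a reaction energy of -38.6 kcal/mol in electronic energy between the separate, relaxed molecules of the two sides at B3LYP-D3(BJ)/def2-SVP in the gas phase. With the second basis set I get a reaction energy of -42.5 kcal/mol in electronic energy between the separate, relaxed molecules of the two sides at B3LYP-D3(BJ)/6-31G(d)//B3LYP-D3(BJ)/def2-SVP in the gas phase. The third level returns a reaction energy of -46.6 kcal/mol in electronic energy between the separate, relaxed molecules of the two sides at ωB97X-D/def2-SVP//B3LYP-D3(BJ)/def2-SVP in the gas phase.

Now the shifts of the barrier against the geometry's own level. For the change of basis set, going from B3LYP-D3(BJ)/def2-SVP to B3LYP-D3(BJ)/6-31G(d)//B3LYP-D3(BJ)/def2-SVP, in electronic energy in the gas phase, lowers the barrier, counted from the separated molecules, by 1.5 kcal/mol. For the third level, going from B3LYP-D3(BJ)/def2-SVP to ωB97X-D/def2-SVP//B3LYP-D3(BJ)/def2-SVP, in electronic energy in the gas phase, raises the barrier, counted from the separated molecules, by 4.4 kcal/mol.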